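Start with the drawing: `CS[C:6](=[S:2])[O:3][C:9](C)(C)[CH2:7]C1OCCO1>>CS[C:6]([SH:2])=[O:3].C[C:9](C)=[CH:7]C1OCCO1`. On the left, C6 carries a methylthio group, the thione sulfur S2 and the ester oxygen O3. O3 leads on to C9, a tertiary carbon with two methyl groups. Next door, C7 carries H7, a second hydrogen and a dioxolane ring. On the right, the small product keeps the methylthio group on C6 and has the former H7 on S2, and the other product is an alkene.

As drawn, from left to right, this step is a Chugaev elimination.

Reading the change off the two sides, H7-S2 forms, and H7-C7 and C9-O3 break. C7-C9 rises to a double bond, O3-C6 rises to a double bond, and C6-S2 drops to a single bond. At the transition state the reacting atoms form a ring of six atoms.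

The forecaster reasoned that a tertiary carbon like C9 should let go of O3 easily. It thought that S2 should be a good hydrogen acceptor. The forming trisubstituted double bond should help too. From the structures one would expect a barrier below that of an acetate pyrolysis. For the whole step, the forecaster reasoned that the new carbonyl and the trisubstituted alkene should outweigh the lost single bonds, and that the reaction should release energy.

Now to the calculation. Here the level is ωB97M-V/def2-TZVP//B3LYP-D3(BJ)/def2-SVP in the gas phase, energies are told in electronic energy and a barrier is measured from the reactant at its lowest located minimum, save where something else is named. The climb to the saddle point comes out as a 34.7 kcal/mol barrier above the reactant at its lowest located minimum, in electronic energy at ωB97M-V/def2-TZVP//B3LYP-D3(BJ)/def2-SVP in the gas phase. The blind forecast of 32.0 kcal/mol for the barrier in electronic energy above the reactant at its lowest located minimum at ωB97M-V/def2-TZVP//B3LYP-D3(BJ)/def2-SVP in the gas phase proved 2.7 kcal/mol too low.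

A practical chemist next asks what other methods make of the same structures. On the geometries optimised at B3LYP-D3(BJ)/def2-SVP, the saddle point's and those of the minima on both sides, the barrier in electronic energy above the reactant at its lowest located minimum in the gas phase comes to 28.7 kcal/mol at B3LYP-D3(BJ)/def2-SVP, 35.7 kcal/mol at M06-2X/6-311+G(d,p), 29.5 kcal/mol at PBE0-D3(BJ)/def2-TZVP, 32.3 kcal/mol at ωB97X-D/def2-TZVP and 34.7 kcal/mol at ωB97M-V/def2-TZVP. Three of these can be read against the method that built the geometries. Set against B3LYP-D3(BJ)/def2-SVP, PBE0-D3(BJ)/def2-TZVP//B3LYP-D3(BJ)/def2-SVP moves the barrier, counted from the reactant at its lowest located minimum, by 0.8 kcal/mol: the two values count as about the same; both barriers are in electronic energy in the gas phase. Next, set against B3LYP-D3(BJ)/def2-SVP, ωB97X-D/def2-TZVP//B3LYP-D3(BJ)/def2-SVP raises the barrier, counted from the reactant at its lowest located minimum, by 3.6 kcal/mol; both barriers are in electronic energy in the gas phase. Finally, set against B3LYP-D3(BJ)/def2-SVP, M06-2X/6-311+G(d,p)//B3LYP-D3(BJ)/def2-SVP raises the barrier, counted from the reactant at its lowest located minimum, by 7.0 kcal/mol; both barriers are in electronic energy in the gas phase.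

That leaves the place where the step leads. The path ends at a 7.1 kcal/mol reaction energy between the minima at the two ends of the path, in electronic energy at ωB97M-V/def2-TZVP//B3LYP-D3(BJ)/def2-SVP in the gas phase. The geometry method has a 4.0 kcal/mol reaction energy between the minima at the two ends of the path, in electronic energy at B3LYP-D3(BJ)/def2-SVP in the gas phase. The calculation also has a 14.9 kcal/mol reaction energy between the separate, relaxed molecules of the two sides, in electronic energy at ωB97M-V/def2-TZVP//B3LYP-D3(BJ)/def2-SVP in the gas phase. The blind forecast of -6.0 kcal/mol for the reaction energy in electronic energy between the separate, relaxed molecules of the two sides at ωB97M-V/def2-TZVP//B3LYP-D3(BJ)/def2-SVP in the gas phase proved 20.9 kcal/mol too low.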